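`COC(=O)[N:5]=[N+:1]=[N-:2].CC(=O)O[CH:7]=[CH2:6]>>COC(=O)[N:5]1[N:1]=[N:2][C@@H:7](OC(C)=O)[CH2:6]1`

`COC(=O)[N:5]=[N+:1]=[N-:2].C[CH:7]=[CH2:6]>>COC(=O)[N:5]1[N:1]=[N:2][C@H:7](C)[CH2:6]1`

The pair shown is made of two reactions of a single class: each time, from left to right as drawn, a 1,3-dipolar cycloaddition of an azide to an alkene.

The two reactions share their azide. Each left-hand side holds this same azide, a chain of three nitrogens, N5, N1 and N2, with the ester group on N5, beside an alkene whose double bond joins C6, a methylene end, to C7. Each right-hand side holds one molecule, a five-membered ring made of N5, N1, N2, C7 and C6. Two new bonds close that ring: N5-C6 forms, and N2-C7 forms. N5-N1 drops to a single bond, and C6-C7 drops to a single bond. The formal positive charge on N1 and the formal negative charge on N2 are gone. The one group that changes is the substituent on C7: the acetoxy member has an acetoxy group there, joined through its oxygen, and the methyl member has a methyl group. On the left-hand side that group sits directly on C7, one of the two alkene carbons. On the right-hand side it sits on the same atom, now a ring carbon bonded to N2 and C6, so it stands on an atom whose bonds change.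

Structures are not part of the comparison: reactants and products are those optimised at B3LYP-D3(BJ)/def2-SVP for both levels; two reaction energies within 1.0 kcal/mol of each other are too close to call; otherwise the more negative one is named as the lower; a reaction energy is, for both members, the difference between the separate, relaxed molecules of the two sides, left-hand side subtracted from right-hand side; the reaction energies compared are electronic ones, for the gas phase.

Taken at B3LYP/def2-SVP, the reaction energy is -23.1 kcal/mol in the acetoxy member's case and -25.0 kcal/mol in the methyl member's, so that the methyl member lies 1.9 kcal/mol lower.

At B3LYP-D3(BJ)/def2-SVP the acetoxy member shows a reaction energy of -28.3 kcal/mol, the methyl member one of -30.3 kcal/mol; the methyl member's reaction energy is the lower of the two, by 2.0 kcal/mol.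

Run the methyl member's reaction forwards and the acetoxy member's backwards, on paper: the energy of that exchange is the methyl member's reaction energy less the acetoxy member's.

On going from B3LYP/def2-SVP to B3LYP-D3(BJ)/def2-SVP the reaction energy of the acetoxy member shifts by -5.2 kcal/mol, the one of the methyl member by -5.3 kcal/mol; that takes the difference from -1.9 kcal/mol to -2.0 kcal/mol: a change of 0.1 kcal/mol.

From 758 reactions of this class 837 pairs were formed and counted: the median shift of a reaction energy is 7.1 kcal/mol in size, the median change of a difference 0.6 kcal/mol; eight in ten differences change by 1.2 kcal/mol or less; 578 pairs can be ranked at B3LYP/def2-SVP, and at B3LYP-D3(BJ)/def2-SVP the ranking is unchanged in 501, reversed in none and lost, as too close, in 77; the pairs counted for the class include this pair.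

On a further pair from this class, take the difference as it stands at B3LYP/def2-SVP and use that value at B3LYP-D3(BJ)/def2-SVP: eight pairs out of ten stay within 1.2 kcal/mol; the lower member stays the lower in 501 of 578 pairs that can be ranked; single reaction energies are shifted at least twice as much, 7.1 kcal/mol against 0.6 kcal/mol in the median; what is measured is the change of level, not the error of either level.

This pair: a change of 0.1 kcal/mol in the difference, within the 1.2 kcal/mol that covers eight pairs in ten; the methyl member stays the lower member, at B3LYP/def2-SVP and at B3LYP-D3(BJ)/def2-SVP.

How often such an estimate holds was counted on some computed cases of the class; for further cases it may hold less often.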